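We begin with the drawn structures: `C1CC(CCCC1)NC(=O)CCCc1cn(c2ccccc21)C[CH:9]=[CH2:4].c1c(F)ccc([C:8]#[N+:6][O-:3])c1>>C1C(NC(=O)CCCc2c3ccccc3n(C[C@H:9]3[CH2:4][C:8](=[N:6][O:3]3)c3ccc(F)cc3)c2)CCCCC1`. On the left stands the substrate, an indole whose ring nitrogen carries an allyl group, and that group ends in the C4-C9 double bond with C4 as the terminal carbon. The indole also carries an amide chain that ends in a seven-membered ring. Beside it stands the fluorophenyl nitrile oxide, with C8, N6 and O3 in a row. Two bonds form, C4-C8 and C9-O3. The product carries a new five-membered ring. The C4-C9 double bond becomes single, and the C8-N6 triple bond becomes double.

Read left to right, the step is a cycloaddition of a nitrile oxide to a terminal alkene.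

What can we say from the drawing? The forecaster had the structures, the changing bonds, the method and the questions, and no number. The forecaster expected no strong polar acceleration from this alkene, which it judged nonactivated. The forecaster reasoned that the nitrile oxide would have to bend at C8 and at nitrogen, and that this distortion would be the main cost. The forecaster pictured the flat nitrile oxide lying against the indole or the amide in the reactants, and it reasoned that losing part of that contact should add to the barrier. The forecaster reasoned that a large release of energy would make the transition state fairly early, with both new bonds long. The forecaster expected C4-C8 to be the shorter of the pair because the terminal carbon would be accessible and the carbon-carbon overlap good. The forecaster expected C9-O3 to be the longer one because it would form at a substituted carbon with the more contracted oxygen orbitals.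

Now we turn to the calculation. Both energies and geometries were obtained with a neural network potential named OrbMol v2. The potential was fitted to ωB97M-V with def2-TZVPD. Energies and geometries both carry a correction from a small network taught on related steps at the potential's target DFT level. Throughout, values are gas-phase electronic energy, measured from the two partners' complex.

For the climb we write a 16.8 kcal/mol barrier on the board. The blind guess of 15.0 kcal/mol for the barrier lay 1.8 kcal/mol too low. For the step as a whole we note a reaction energy that comes to -46.4 kcal/mol from one end of the path to the other. The start is one located arrangement of the partners, in one conformer, which need not be the lowest.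

Next we look at the bonds present in the reactants. GFN2-xTB provided the Wiberg bond orders and the charges. We find a C4-C9 bond order of 1.71 at the transition state, a C8-N6 bond order of 2.07 and an N6-O3 bond order of 1.37.

We turn to the new bonds, and we take the carbon-carbon one up here. It gives us C4-C8 at 1.51 Å at the path's end. Against that we set a C4-C8 bond order of 0.26 at the saddle point and C4-C8 at 2.17 Å in the transition state. The forecast of 2.25 Å for C4-C8 was 0.08 Å too long.

Now the carbon-oxygen bond, on the other side of the board. It gives us C9-O3 at 1.45 Å at the path's product end. Beside that we write a C9-O3 bond order of 0.17 at the saddle point and C9-O3 at 2.31 Å at the saddle. The forecast of 2.42 Å for C9-O3 turned out 0.11 Å too long.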